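Which bonds change, and between which atoms, in the step `[CH:8]#[N+:4][S-:6].c1cc([C:1]2=[CH:5]CCC2)ccn1>>c1cc([C@:1]23CCC[C@H:5]2[CH:8]=[N:4][S:6]3)ccn1`, and what does each reacting atom bear once the step is over?

In the nitrile sulfide `[CH:8]#[N+:4][S-:6]`, C8 carries a single hydrogen and is joined by a triple bond to N4, which bears the formal positive charge. N4 also carries S6, a terminal sulfur with the formal negative charge and no other substituent. In the alkene `[CH:5]1=[C:1](c2ccncc2)CCC1`, C1 and C5 are the two carbons of the double bond of a cyclopentene ring. C1 carries a pyridine ring, attached through the carbon opposite the ring nitrogen, and a ring methylene group. C5 carries one hydrogen and a ring methylene group.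

The step drawn here, read from left to right, is a 1,3-dipolar cycloaddition of a nitrile sulfide to an alkene.

Two bonds form. C8-C5 joins the carbon end of the nitrile sulfide to the alkene carbon that bears hydrogen, and S6-C1 joins the sulfur end to the alkene carbon that bears the pyridine ring. C8-N4 drops from the triple bond as drawn to a double bond, and C5-C1 drops to a single bond. The nitrogen-sulfur bond is a single bond on both sides, and the formal charges on N4 and S6 are gone from the drawn product.

What is new in `[CH:8]1=[N:4][S:6][C@@:1]2(c3ccncc3)CCC[C@@H:5]12` is a five-membered ring of C1, C5, C8, N4 and S6, fused to the carbocycle through C1-C5. C1 now bears S6 and the pyridine ring, C5 bears C8 and its hydrogen, and C8 bears its hydrogen and the double bond to N4.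

Gas phase, electronic energies, barriers from the separated molecules; the geometries come from B3LYP-D3(BJ)/def2-SVP.

9.0 kcal/mol at M06-2X/def2-TZVP, 8.3 kcal/mol at ωB97M-V/def2-TZVP: this step's barrier moves by -0.7 kcal/mol between the two.

The class's own record, 453 steps computed alike: a median move of -1.4 kcal/mol, eight of ten from -2.0 kcal/mol to -0.9 kcal/mol: this step lies over the upper end of that span.

A next step of this class computed alike: its barrier at M06-2X/def2-TZVP plus the class's median, give or take 0.6 kcal/mol, is what to expect at ωB97M-V/def2-TZVP: it held in eight of ten or more of these steps.

For this step the sum did not come within the allowance: 7.6 kcal/mol, 0.7 kcal/mol from its barrier at ωB97M-V/def2-TZVP.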